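In `CO[C@@:5]1(C)[CH2:1][C:4](=O)[CH2:6]1>>CO[C:5](C)=[CH2:6].O=[C:4]=[CH2:1]`, the ring carbon C5 bears a methoxy group and a methyl group, the ring carbon C4 bears the carbonyl oxygen, and the methylene carbons C1 and C6 link these two. The step drawn here, read from left to right, is a [2+2] cycloreversion of a cyclobutanone to a ketene and an alkene. The four-membered ring of the reactant opens at two bonds that share no atom: C1-C5 breaks and C6-C4 breaks. C1-C4 rises to a double bond, and with the carbonyl group on C4 this gives the ketene `[CH2:1]=[C:4]=O`, in which C4 carries two double bonds and C1 is the methylene end. C5-C6 rises to a double bond in the alkene `[CH2:6]=[C:5](C)OC`, in which the methoxy oxygen is bonded directly to a carbon of the double bond and C6 is the methylene end. Barriers are told in electronic energy, at B3LYP-D3(BJ)/def2-SVP; every barrier is taken from the reactant at its lowest located minimum; a solvent model enters by single points alone, on the geometries optimised in the gas phase. For this step a barrier of 29.3 kcal/mol in a conductor-like polarizable continuum model of acetonitrile stands beside one of 30.1 kcal/mol in the SMD (solvation model based on density) continuum model of acetonitrile: a change of +0.8 kcal/mol. Taking the 53 counted steps of the class together, the median of the shifts is +1.1 kcal/mol, and +0.8 kcal/mol to +1.4 kcal/mol is the span of eight in ten; this step belongs to those counted and lies at the lower edge of that span. Should a further step of the class come up, the barrier in the conductor-like model of acetonitrile plus 1.1 kcal/mol serves as the estimate of the one in the SMD model of acetonitrile; the margin that goes with the estimate is 0.3 kcal/mol (so far does the span reach from its median); that margin is on the change of model alone. On the present step 29.3 kcal/mol plus 1.1 kcal/mol comes out at 30.4 kcal/mol, and the calculation in the SMD model of acetonitrile has 30.1 kcal/mol, and that leaves 0.3 kcal/mol, inside the margin; the barrier in the conductor-like model of acetonitrile, left as it is, lies 0.8 kcal/mol from the value computed in the SMD model of acetonitrile.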